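`C/[CH:6]=[N:9]/[CH:3]=[C:2](\C)N`

One new bond has to be made here, C2-C6, and it closes a ring out of an open chain. The other three changes sit in the same chain: C2-C3 drops to a single bond, C3-N9 rises to a double bond, and C6-N9 drops to a single bond. At the transition state the reacting atoms C2, C3, N9 and C6 form a ring of four atoms.

Two reactions are set side by side. The amino member is `C/[CH:6]=[N:9]/[CH:3]=[C:2](\C)N>>C[CH:6]1[N:9]=[CH:3][C:2]1(C)N`, and the hydrogen member is `C/[CH:2]=[CH:3]\[N:9]=[CH:6]\C>>C[CH:2]1[CH:3]=[N:9][CH:6]1C`. The one change is the group on C2: an amino group in one case, a hydrogen in the other. C2 is an atom that takes on the new bond, and in the product of the amino member it carries a methyl group, the amino group and two ring bonds.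

What does the amino group on C2 do to the height of the barrier? How far has the new bond come at each saddle point? Where does each ring closure come out in energy?

For the energies, the level is B3LYP-D3/TZVP in the gas phase and the energies are given in electronic energy, unless something else is named; a barrier is counted from the reactant as the data set optimised it on its own. The energies are the RGD1 data set's own, at B3LYP-D3/TZVP; the set assigned each saddle point to its reaction with a trained classifier and reports no path followed from any of them at a DFT level; bond orders and charges are ours, at B3LYP-D3(BJ)/def2-SVP on the data set's geometries. On the barrier, the calculation finds that from the hydrogen member to the amino member the barrier in electronic energy at B3LYP-D3/TZVP in the gas phase (above the reactant as the data set optimised it on its own) goes down by 4.6 kcal/mol, from 47.8 kcal/mol to 43.2 kcal/mol.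

The group stands on C2. The bond to ask about next is the one that C2 makes to C6. A word on the measure: the bond orders are of Wiberg's kind, in the IAO basis, at B3LYP-D3(BJ)/def2-SVP on the data set's geometries. Setting the two saddle points side by side, the share of its change in bond order that C2-C6 has made at the transition state of the amino member, 49%, is smaller than the share of its change in bond order that C6-C2 has made at the transition state of the hydrogen member, 57%. As to where each saddle point stands between its reactant and its product, the transition state is central in both members.

That leaves the four-membered ring products, `CC1N=CC1(C)N` and `CC1C=NC1C`, and what each closure comes to in energy: the reaction energy in electronic energy at B3LYP-D3/TZVP in the gas phase (between the molecules of the two sides, each as the data set optimised it on its own) for the amino member, 22.2 kcal/mol, is higher than that for the hydrogen member, 14.5 kcal/mol.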